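Could you take me through this step bond by bond, and tell me how high the climb is?

Let us begin with the drawing. The step is `CCC[C:1]1=[C:7](C)[CH2:8][CH:3]=[CH:9][CH2:4]1>>CCC[c:1]1[c:7](C)[cH:8][cH:3][cH:9][cH:4]1.[H][H]`. The step drawn here, read from left to right, is a loss of dihydrogen from a cyclohexa-1,4-diene to an arene. The six-membered ring holds two double bonds, C1-C7 and C3-C9. A propyl group sits on C1 and a methyl group sits on C7. The reacting carbons are C4 and C8: C4 is the ring neighbour of C1, and C8 is the ring neighbour of C7, so each alkyl group sits one atom away from a reacting carbon. C4 and C8 stand opposite each other across the ring, and each carries two hydrogens. One of each pair leaves: H8 from C8 and H4 from C4. So H8-C8 breaks, C4-H4 breaks, and H8-H4 forms as a new bond.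

From the structures alone, one would expect the following. The forecaster reasoned that the two alkyl groups would matter very little to the barrier. It expected the barrier to be essentially that of the parent ring, because two carbon-hydrogen bonds, which it mistook for strong ones (they are doubly allylic, and weak for carbon-hydrogen bonds), would have to break before the new hydrogen-hydrogen bond and the arene paid back the cost. The forecaster judged that C4 and C8 looked chemically very similar, so the two carbon-hydrogen bonds should break in step. The forecaster assumed a strongly exothermic step, so the transition state should lie on the early side of the midpoint. The forecaster pictured one concerted transition state with no intermediate, so the path should run in one stage.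

Now to the calculation. The level is B3LYP-D3(BJ)/def2-SVP in the gas phase and the energies are given in electronic energy, unless something else is named; a barrier is counted from the minimum at the reactant end of the path. By bond order is meant the Wiberg bond order in the IAO basis.

Watch H8 and H4 on their carbons C8 and C4. At 1% of the stretch of the path in which the bonds change the electronic energy at B3LYP-D3(BJ)/def2-SVP in the gas phase is 19.8 kcal/mol above the minimum at the reactant end of the path, with H8-H4 at 1.62 Å (bond order 0.04), H8-C8 at 1.15 Å (0.87), C4-H4 at 1.15 Å (0.87).

Where does the transition state lie? The transition state lies at 35% of the stretch of the path in which the bonds change. The blind forecast that the transition state would be early does not hold: the three forming and breaking bonds have made 48% of their change in bond order at the transition state, on average: by that measure (under 40% early, over 60% late) it is central; where it lies on the way, in per cent of the stretch, is another measure.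

How high is the top of the climb? The calculation gives a barrier in electronic energy above the minimum at the reactant end of the path at ωB97M-V/def2-TZVP//B3LYP-D3(BJ)/def2-SVP in the gas phase that comes to 49.0 kcal/mol. Beside it stands a barrier in electronic energy above the minimum at the reactant end of the path at B3LYP-D3(BJ)/def2-SVP in the gas phase that comes to 45.3 kcal/mol. The blind forecast of 43.0 kcal/mol for the barrier in electronic energy above the minimum at the reactant end of the path at B3LYP-D3(BJ)/def2-SVP in the gas phase came out 2.3 kcal/mol too low.

How do C4-H4 and H8-C8 move along the path? Along the path C4-H4 and H8-C8 change together. As to the sequence of the bonds, the blind forecast that the two bonds would change together along the path is left without a verdict here. The forecast that the path would run in one stage holds: the path runs in one stage.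

Then turn to H8, H4, C8 and C4 on the other side of the top. At 95% of the stretch of the path in which the bonds change the electronic energy at B3LYP-D3(BJ)/def2-SVP in the gas phase is 21.8 kcal/mol above the minimum at the reactant end of the path, with H8-H4 at 0.77 Å (bond order 0.93), H8-C8 at 2.10 Å (0.05), C4-H4 at 2.10 Å (0.05).

At 95% of that stretch the path is not yet at its end: the energy there lies 24.5 kcal/mol above the minimum at the product end of the path. Over the step as drawn, the calculation gives a reaction energy in electronic energy between the minima at the two ends of the path at B3LYP-D3(BJ)/def2-SVP in the gas phase that comes to -2.7 kcal/mol. The forecaster assumed a strongly exothermic step, but at this level the result lies closer to thermoneutral.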